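Student: Which bonds change when this sulfine meets this alkyne, and how high is the barrier?

Tutor: Let us stay at the reactant end for a while and read the molecules as they are drawn. The step is `CC(=O)[C:6](C(C)=O)=[S+:1][O-:8].CC(=O)[C:2]#[CH:3]>>CC(=O)[C:6]1(C(C)=O)[S:1][O:8][C:2](C(C)=O)=[CH:3]1`. The step drawn here, read from left to right, is a 1,3-dipolar cycloaddition of a sulfine (a thiocarbonyl oxide) to an alkyne.

Take the sulfine on its own, `CC(=O)[C:6](C(C)=O)=[S+:1][O-:8]`. C6 carries two acetyl groups and a double bond to S1. S1 bears a formal positive charge and a single bond to O8, and O8 bears a formal negative charge. Now the alkyne, `CC(=O)[C:2]#[CH:3]`. C2 carries one acetyl group and a triple bond to C3, and C3 carries a hydrogen.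

The other side of the arrow is `CC(=O)[C:6]1(C(C)=O)[S:1][O:8][C:2](C(C)=O)=[CH:3]1`. Its ring has five atoms. Read round it: C6 is bonded to S1, S1 to O8, O8 to C2, C2 to C3, and C3 back to C6. All three acetyl groups stay in place, two on C6 and one on C2, and the hydrogen stays on C3. Two bonds must form, C6-C3 and O8-C2. C6-S1 drops to a single bond, and C2 and C3 are drawn with a double bond between them.

Now for the path itself. Here the level is B3LYP-D3(BJ)/def2-SVP in the gas phase, energies are told in electronic energy and a barrier is measured from the complex of the two partners, save where something else is named. The bond orders are of Wiberg's kind, in the IAO basis. Keep your eye on C6-C3 and O8-C2: once 2% of the stretch of the path in which the bonds change lies behind, the electronic energy at B3LYP-D3(BJ)/def2-SVP in the gas phase has come to 8.2 kcal/mol above the complex of the two partners; C6-C3 measures 2.56 Å (bond order 0.07), O8-C2 measures 2.63 Å (0.05).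

Where on this stretch does the transition state lie? The transition state lies at 35% of the stretch of the path in which the bonds change. How high is it? The calculation arrives at a 15.5 kcal/mol barrier in electronic energy above the complex of the two partners at B3LYP-D3(BJ)/def2-SVP in the gas phase. Beside it stands a 22.8 kcal/mol barrier in electronic energy above the complex of the two partners at ωB97M-V/def2-TZVP//B3LYP-D3(BJ)/def2-SVP in the gas phase.

How far have the two forming bonds come at that point? Early or late is judged here by the bond orders: on average the two forming bonds have come 30% of their way at the transition state (early under 40%, late over 60%), which makes it early; the place on the way, in per cent of the stretch, is a second measure. Which of C6-C3 and O8-C2 has come further there? C6-C3 is further along than O8-C2 at the transition state. And do these two bonds change together or one after the other? Along the path C6-C3 changes before O8-C2. In numbers, C6-C3 reaches half of its change at 41% of the stretch of the path in which the bonds change, and O8-C2 reaches half of its change at 61% of that stretch. Along the path the bonds change in one stage.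

Now return to C6-C3 and O8-C2: once 98% of the stretch of the path in which the bonds change lies behind, the electronic energy at B3LYP-D3(BJ)/def2-SVP in the gas phase has come to 38.8 kcal/mol below the complex of the two partners; C6-C3 measures 1.55 Å (bond order 0.96), O8-C2 measures 1.41 Å (1.00). At 98% of that stretch the path is not yet at its end: the energy there lies 22.3 kcal/mol above the minimum at the product end of the path. The calculation gives a reaction energy that comes to -61.1 kcal/mol in electronic energy between the minima at the two ends of the path at B3LYP-D3(BJ)/def2-SVP in the gas phase. Oxidised sulfur needs a larger basis than def2-SVP. With the geometries unchanged, a better level, ωB97M-V/def2-TZVP, gives this step a reaction energy of -53.6 kcal/mol.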